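Take a look at the drawing with me, and begin with what sits on each reacting atom. One partner is `C/[N+:7]([CH2-:9])=[CH:8]/[C:4](C)=O`. Its N7 carries a methyl group and is bonded to two carbons: C9 is a bare methylene end with two hydrogens, and C8 holds one hydrogen and an acetyl group, whose carbonyl carbon is C4. The other partner is `c1cc([C:3]#[CH:5])ccn1`. Its two alkyne carbons differ: C3 carries a pyridine ring, joined at the position opposite the ring nitrogen, and C5 is the terminal carbon with its one hydrogen. What comes out is `C[N:7]1[CH2:9][CH:5]=[C:3](c2ccncc2)[C@@H:8]1[C:4](C)=O`. The step drawn here, read from left to right, is a 1,3-dipolar cycloaddition of an azomethine ylide to an alkyne.

Which bonds must form? Read the labels across the arrow: C8-C3 forms and C9-C5 forms. The product holds a five-membered ring with one nitrogen in it. Walk round that ring and you meet N7, C9, C5, C3 and C8. C3-C5, drawn triple in the alkyne, is drawn double in the ring, and N7-C8, drawn double in the ylide, is drawn single in the ring. The pyridine ring stays on C3, the acetyl group stays on C8, and the methyl group stays on N7.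

You need two conventions before you follow the path. Energies are given in electronic energy at B3LYP-D3(BJ)/def2-SVP in the gas phase and a barrier is counted from the complex of the two partners, unless something else is named. The charges are IAO charges and the bond orders are of Wiberg's kind, in the IAO basis.

Where does the transition state lie? The transition state is reached at 25% of the stretch of the path in which the bonds change. The calculation gives a barrier of 8.0 kcal/mol above the complex of the two partners, in electronic energy at B3LYP-D3(BJ)/def2-SVP in the gas phase for that saddle point, and right beside it stands a barrier of 11.1 kcal/mol above the complex of the two partners, in electronic energy at ωB97M-V/def2-TZVP//B3LYP-D3(BJ)/def2-SVP in the gas phase. At the transition state the acetyl group on C8 is s-cis. How far have the forming bonds come there? At the transition state the two forming bonds stand, on average, at 21% of their change in bond order; under 40% counts as early and over 60% as late, so it is early; the per cent of the stretch measures something else, the place on the way. Which of the two has come further? C9-C5 is further along than C8-C3 at the transition state.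

Do C9-C5 and C8-C3 change together or one after the other? Along the path C9-C5 changes before C8-C3. The path runs in one stage. Where does each reach the midpoint of its change? C9-C5 reaches half of its change at 34% of the stretch of the path in which the bonds change, and C8-C3 reaches half of its change at 70% of that stretch.

Now take C9 and C5 and see where they stand: at 49% of the stretch of the path in which the bonds change, the electronic energy at B3LYP-D3(BJ)/def2-SVP in the gas phase is 3.2 kcal/mol below the complex of the two partners, with C8-C3 at 2.61 Å (bond order 0.28), C9-C5 at 1.70 Å (0.81). Then turn to C8 and C3: at 99% of that stretch the energy is -42.2 kcal/mol, with C8-C3 at 1.65 Å (bond order 0.88), C9-C5 at 1.53 Å (1.00). The path goes on beyond the point at 99% of that stretch: the energy there is still 11.6 kcal/mol above the minimum at the product end of the path. The step has a -53.8 kcal/mol reaction energy between the minima at the two ends of the path, in electronic energy at B3LYP-D3(BJ)/def2-SVP in the gas phase.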